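In `CCOC(=O)[C:4](=[CH2:8])[C:1](C(=O)OC)=[N+:2]=[N-:9]>>CCOC(=O)[C:4]1=[C:1](C(=O)OC)[N:2]=[N:9][CH2:8]1`, the one bond to make is C8-N9, and every atom keeps its bonded partners. As drawn, from left to right, this step is a 1,5-electrocyclisation of a vinyldiazo compound to a 3H-pyrazole.

What is the reactant? It is a diazo compound. Its diazo carbon, C1, carries a methyl ester group and is joined by a single bond to C4. C4 carries an ethyl ester group and is double-bonded to the methylene carbon C8. N2 is the inner diazo nitrogen, with the formal positive charge, and N9 is the terminal one, with the formal negative charge.

Where do the ends of the chain meet? C8 and N9 are the two termini of the five-atom chain C8, C4, C1, N2, N9, and C8-N9 closes it into a five-membered ring.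

What becomes of the carbon-carbon double bond? C8-C4 drops to a single bond, and C4-C1 rises to a double bond, while C1-N2 drops to a single bond.

What does the product look like at C8? C8 is a ring methylene carbon with two hydrogens, bonded to C4 and N9, and the drawn product carries no formal charges.

Every barrier is taken from the reactant at its lowest located minimum; no structure was relaxed in a solvent model: each such model acts on the gas-phase geometries as they are; the barriers told here are electronic energies, all at B3LYP-D3(BJ)/def2-SVP. The barrier of this step is 29.4 kcal/mol in a conductor-like polarizable continuum model of acetonitrile, 28.8 kcal/mol in the SMD (solvation model based on density) continuum model of acetonitrile: a change of -0.6 kcal/mol. Among the steps counted for the class, 97 in all, the barrier shifts by a median of -0.6 kcal/mol, in eight of ten steps by -0.7 kcal/mol to -0.3 kcal/mol; this step, itself counted, lies within that span. Turning to a further step of this class, to get the barrier in the SMD model of acetonitrile, take 0.6 kcal/mol off the one in the conductor-like model of acetonitrile, plus or minus 0.3 kcal/mol, the span's greatest distance from the median; that margin is on the change of model alone. For the step at hand, 29.4 kcal/mol less 0.6 kcal/mol gives 28.8 kcal/mol, the very value computed in the SMD model of acetonitrile, to the tenth; had nothing been taken off, 0.6 kcal/mol would lie between the two.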